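The difluoromethyl member: `[Cl:8][C:2][Cl:1].FC(F)C[C:5]#[CH:7]>>FC(F)C[C:5]1=[CH:7][C:2]1([Cl:8])[Cl:1]`. The methoxycarbonyloxy member: `[Cl:8][C:2][Cl:1].COC(=O)OC[C:5]#[CH:7]>>COC(=O)OC[C:5]1=[CH:7][C:2]1([Cl:8])[Cl:1]`. The two reactions shown share their class: either one, taken from left to right as drawn, is an addition of a singlet carbene to an alkyne (a cyclopropene forms).

The single change between the two structures is one group: the difluoromethyl member has a difluoromethyl group where the methoxycarbonyloxy member has a methoxycarbonyloxy group. On the left-hand side of each reaction stand two separate molecules. One is the carbene, whose carbon C2 carries the chlorine atoms Cl1 and Cl8 and has two bonds. The other is the alkyne, with C5 and C7 joined by a triple bond and C7 bearing a hydrogen at the terminal end. On the right-hand side of each stands a single molecule, the cyclopropene. Two bonds form, C2-C7 and C2-C5, and they close a three-membered ring of C2, C5 and C7. No bond is gone from the drawing, but C7-C5, triple on the left-hand side, is a double bond in the ring. The changed group has no bond to C2, C5 or C7 on either side. In the alkyne it is attached to the methylene carbon bonded to C5, and in the cyclopropene it keeps that place, with the methylene carbon on the ring atom C5. In the methoxycarbonyloxy member an oxygen of the group makes that attachment; in the difluoromethyl member, the carbon bearing the two fluorines.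

A difference of 1.0 kcal/mol or less is too close to call; above that, the lower reaction energy is the more negative or less positive one; in the solvent model no structure is relaxed again: reactants and products stand as optimised in the gas phase; either member's reaction energy is a difference between the separate, relaxed molecules of the two sides: right-hand side less left-hand side; what is compared throughout is the electronic reaction energy at B3LYP-D3(BJ)/def2-SVP. The difluoromethyl member's reaction energy in the gas phase amounts to -71.7 kcal/mol, the methoxycarbonyloxy member's to -73.0 kcal/mol; the two differ by 1.3 kcal/mol, with the methoxycarbonyloxy member the lower. Taken in a conductor-like polarizable continuum model of toluene, the reaction energy is -71.3 kcal/mol in the difluoromethyl member's case and -72.6 kcal/mol in the methoxycarbonyloxy member's: a difference of 1.3 kcal/mol, and the methoxycarbonyloxy member lies lower. The difference, the methoxycarbonyloxy member's reaction energy less the difluoromethyl member's, is itself a reaction energy: that of a formal exchange, the methoxycarbonyloxy member's reaction run forwards and the difluoromethyl member's run backwards. The shifts from the gas phase to the conductor-like model of toluene are +0.4 kcal/mol (the difluoromethyl member) and +0.4 kcal/mol (the methoxycarbonyloxy member): the difference stays at -1.3 kcal/mol, the same to the tenth. The count for this class covers 177 pairs built from 135 reactions: the median shift of a reaction energy is 0.3 kcal/mol in size, the median change of a difference 0.2 kcal/mol; eight in ten differences change by 0.4 kcal/mol or less; for the 79 pairs that can be ranked in the gas phase, the ranking in the conductor-like model of toluene is the same in 72, reversed in none and too close to call in 7; this pair was itself counted. Looking ahead to the next pair of this class, take the difference in the conductor-like model of toluene to be its value in the gas phase: within 0.4 kcal/mol of that value eight times out of ten; of the 79 ranked pairs the ranking survives in 72; for a single reaction energy the median shift is 0.3 kcal/mol, above the difference's 0.2 kcal/mol yet under two times that; the accuracy of the continuum model is not what these counts test. The rule holds exactly here: the difference is the same to the tenth at both settings; the methoxycarbonyloxy member stays the lower member, in the gas phase and in the conductor-like model of toluene.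

How often such an estimate holds was counted on some computed cases of the class; for further cases it may hold less often.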